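`COC(OC)[C@H:7]1[O:9][C:6](=O)[C:5]1(C)C>>COC(OC)[CH:7]=[C:5](C)C.O=[C:6]=[O:9]`

`C[C:5]1(C)[C:6](=O)[O:9][C@@H:7]1c1ccncc1>>C[C:5](C)=[CH:7]c1ccncc1.O=[C:6]=[O:9]`

Each of the two reactions drawn here, read from left to right, is a loss of carbon dioxide from a beta-lactone ([2+2] cycloreversion to an alkene).

Both the dimethoxymethyl member and the 4-pyridyl member start from a four-membered lactone ring. In that ring, C6 is the carbonyl carbon, bonded to O9 and to C5; C5 carries two methyl groups and is bonded to C7; C7 closes the ring through its bond to O9 and carries one hydrogen. In both members C5-C6 breaks and C7-O9 breaks, and the ring opens into two fragments. C5-C7 rises to a double bond, and O9-C6 rises to a double bond. The one change between the members is the group on C7, an atom that loses its bond to O9 and keeps its bond to C5. In the dimethoxymethyl member that group is a carbon bearing one hydrogen and two methoxy groups; in the 4-pyridyl member it is a pyridine ring attached through the carbon opposite its nitrogen. Each member gives carbon dioxide, made of C6, O9 and the carbonyl oxygen, and an alkene in which C7 carries the hydrogen and the changed group and C5 carries the two methyl groups.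

The level B3LYP-D3(BJ)/def2-SVP and the gas phase apply to every barrier here; a barrier means, for both members, the height above the reactant at its lowest located minimum; at 1.0 kcal/mol or less a gap counts as too close to call; both kinds of energy are computed on one set of geometries, optimised at B3LYP-D3(BJ)/def2-SVP, with the harmonic frequencies from there; 298.15 K and 1 atm, ideal gas, are the conditions of the free energies.

For the dimethoxymethyl member the barrier in electronic energy is 40.3 kcal/mol, for the 4-pyridyl member it is 39.3 kcal/mol: the two lie 1.0 kcal/mol apart, too close to call.

The dimethoxymethyl member comes to a barrier of 37.5 kcal/mol in free energy, the 4-pyridyl member to one of 36.0 kcal/mol; the 4-pyridyl member's is the lower by 1.5 kcal/mol.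

The barriers move by -2.8 kcal/mol for the dimethoxymethyl member and by -3.3 kcal/mol for the 4-pyridyl member between electronic energy and free energy; the gap between the two, counted as the 4-pyridyl member's barrier less the dimethoxymethyl member's, changes from -1.0 kcal/mol to -1.5 kcal/mol, by 0.5 kcal/mol.

Taking the counted pairs of the class together, 196 pairs of 106 reactions, the same change of the kind of energy moves a barrier by 3.1 kcal/mol in the median and a pair's gap by 0.3 kcal/mol, sizes without sign; eight of ten gaps move by 0.7 kcal/mol or less; 151 of the pairs have a gap that is called in electronic energy: in free energy the order is kept in 142 of these, turned round in none and too close to call in 9; the count takes in this pair too.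

Turning to a further pair of the class, the gap in free energy is estimated as the gap in electronic energy, plus or minus 0.7 kcal/mol in eight cases of ten; the barriers themselves move at least twice as far: 3.1 kcal/mol in the median against 0.3 kcal/mol; how true the harmonic treatment is lies outside these numbers.

With 0.5 kcal/mol, the move of this pair's gap lies within the allowance of 0.7 kcal/mol; in electronic energy the two are too close to call; in free energy the 4-pyridyl member has the lower barrier.

How often such an estimate holds was counted on some computed cases of the class; for further cases it may hold less often.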